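The groups at the reacting atoms can be read off the drawing of the step, `C[C:9](=[O:2])[C:3](C1CCC1)=[C:8]=[O:7].[CH:4]#[CH:5]>>C[c:9]1[o:2][cH:4][cH:5][c:8](=[O:7])[c:3]1C1CCC1`.

The step drawn here, read from left to right, is a [4+2] cycloaddition of an alpha-oxoketene with an alkyne to a 4H-pyran-4-one.

C3 has three neighbours and no hydrogen: the cyclobutyl group, the acetyl carbon C9 and the ketene carbon C8. C9 bears a methyl group and is double-bonded to O2, while C8 is double-bonded to both C3 and O7. The partner is ethyne, whose two carbons, C4 and C5, each carry one hydrogen and share a triple bond. O2 and C8 stand at the two ends of the chain that runs through C9 and C3. The O2-C4 bond forms at one end and the C8-C5 bond forms at the other, closing a ring of six atoms. Within that ring, O2-C9 drops to a single bond, C3-C8 drops to a single bond, C9-C3 rises to a double bond, and C4-C5 changes from a triple bond to a double bond.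

The geometries are those optimised in the gas phase, and a solvent model enters by single-point energies on them; every barrier here is an electronic energy at B3LYP-D3(BJ)/def2-SVP; each barrier stands above the separated molecules.

For this step a barrier of 18.3 kcal/mol in the gas phase stands beside one of 19.6 kcal/mol in a conductor-like polarizable continuum model of toluene: the change of medium shifts the barrier by +1.3 kcal/mol.

Among the steps counted for the class, 277 in all, the shifts centre on a median of +1.4 kcal/mol, with eight of ten inside +0.8 kcal/mol to +1.8 kcal/mol; this step, itself counted, lies within that span.

Turning to a further step of this class, the estimate of the barrier in the conductor-like model of toluene is the value in the gas phase plus 1.4 kcal/mol; the margin on that is 0.6 kcal/mol, the farthest that the span runs from its median; the margin is on the shift alone, not on how true the continuum model is.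

Carried out on this step, the rule gives 18.3 kcal/mol plus 1.4 kcal/mol, that is 19.7 kcal/mol; computed in the conductor-like model of toluene, the barrier is 19.6 kcal/mol, and that leaves 0.1 kcal/mol, inside the margin; with nothing added the gap would be 1.3 kcal/mol.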